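Which bonds are made and broken in the step `COC[B@@H-:7](C)[N+:5](C)=[CH2:3]>>COC[B:7](C)[N:5](C)[CH3:3]`, and what stands on each side? H7-C3 has to be made and B7-H7 has to be broken. The step drawn here, read from left to right, is a hydride shift from boron to carbon in the Lewis adduct of a borane and an imine. The step starts from the Lewis adduct of the borane and the imine, and the B-N bond stays; the saddle point and the path are computed here for that adduct alone, in the gas phase. The left side is one molecule with a formal positive charge on N5 and a formal negative charge on B7. B7 is four-coordinate and carries H7, a methyl group, a methoxymethyl group and N5. N5 carries a methyl group, B7 and C3, and C3 is a methylene end drawn with a double bond to N5. The right side is one neutral molecule. B7 is three-coordinate there and bears the methyl group, the methoxymethyl group and N5. C3, with the former H7 as its third hydrogen, is a methyl group, and N5 bears two methyl groups and B7. C3-N5 drops to a single bond. Reaction energies are differences between the reactant and the product, each at its lowest located minimum; all energies are electronic energies in the gas phase; the two levels differ in how the energy is computed, not in the structures: the geometries are those of B3LYP-D3(BJ)/def2-SVP. This step's reaction energy is -31.0 kcal/mol at B3LYP-D3(BJ)/def2-SVP and -30.1 kcal/mol at B3LYP-D3(BJ)/def2-TZVP: the reaction energy shifts by +0.9 kcal/mol. Within the class, over 90 counted steps, the same change of level shifts the reaction energy by +1.3 kcal/mol in the median, by +0.9 kcal/mol to +1.6 kcal/mol in eight of ten; this step is among those counted and lies at the lower end of that span. As to a further step of the class, the estimate of the reaction energy at B3LYP-D3(BJ)/def2-TZVP is the value at B3LYP-D3(BJ)/def2-SVP plus 1.3 kcal/mol, usually to within 0.4 kcal/mol (how far that span reaches from its median); what the margin covers is the shift's spread among the counted steps, not the error of either level. This step by the rule: -31.0 kcal/mol plus 1.3 kcal/mol comes to -29.7 kcal/mol; the value computed at B3LYP-D3(BJ)/def2-TZVP is -30.1 kcal/mol; the two values lie 0.4 kcal/mol apart, inside the margin.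

How often such an estimate holds was counted on some computed cases of the class; for further cases it may hold less often.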